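Note to self: read the drawing slowly, atom by atom. The step as drawn: `Clc1ccc([C:6]#[N+:2][S-:5])cc1.c1coc([C:8]#[CH:7])c1>>Clc1ccc(-[c:6]2[n:2][s:5][cH:7][c:8]2-c2ccco2)cc1`. C6 carries the para-chlorophenyl ring and is triple-bonded to N2. N2 bears a formal plus charge and is bonded to S5, which bears a formal minus charge and has no other neighbour. On the other partner, C8 carries the furan ring, attached through the ring carbon next to the furan oxygen, and is triple-bonded to C7. C7 is the terminal alkyne carbon, with one hydrogen on it. So one partner is a three-atom chain with ends C6 and S5, and the other is a two-atom unit with ends C8 and C7. The product as drawn pairs C6 with C8 and S5 with C7. C6-C8 forms, and S5-C7 forms. Nothing leaves: every atom of both reactants turns up in the product. Walking round the new ring gives C6, N2, S5, C7, C8 and back to C6. The product's new ring is five-membered, with one sulfur, one nitrogen and three carbons. The hydrogen stays on C7, so that carbon stands next to S5, while the two rings on C6 and C8 end up on neighbouring ring carbons. C6-N2 and C8-C7 are triple bonds on the left, and on the right each is a bond inside the new ring. What remains to ask is how high the saddle point between the paired partners and this ring stands.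

No structure was relaxed in a solvent: each number there rests on single points at the gas-phase geometries and is set against the gas phase; energies are electronic, at B3LYP-D3(BJ)/def2-SVP, the barrier counted from the complex of the two partners; 0.5 kcal/mol or less counts as about the same.

For this step the calculation finds a barrier of 16.3 kcal/mol in the gas phase.

The chlorine stays on its phenyl ring and the furan oxygen stays in its ring.

The conductor-like model raises the barrier by 1.1 kcal/mol in acetonitrile and raises it by 0.5 kcal/mol in toluene: the second counts as about the same as in the gas phase.

N2 keeps its bond to S5 on both sides of the arrow.

SMD raises the barrier by 1.2 kcal/mol in acetonitrile and raises it by 0.9 kcal/mol in toluene.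

For each solvent the two continuum models, the conductor-like one and SMD, give barriers within 0.5 kcal/mol of each other.

Charges are IAO charges.

The labelled atoms are C6, N2 and S5 of the three-atom chain and C8 and C7 of the alkyne; C6-C8 and S5-C7 form between them, and C6-N2 and C8-C7 go from triple bonds as drawn to bonds inside the ring.

The labelled atoms bear about as much charge, whatever its sign, at the transition state as at the reactant end of the path.

In every 100 steps computed alike whose labelled atoms bear about as much charge, signs aside, at the transition state, acetonitrile in the conductor-like model lowers the barrier in 46, raises it in 18 and leaves it about the same in 36: this step belongs to the 18 with the higher barrier; in SMD acetonitrile raises this step's barrier.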